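I start from the drawing: `C[C:8](C)=[N+:6]=[N-:1].C[C:5]#[C:2]C1CCC1>>C[C:8]1(C)[N:6]=[N:1][C:2](C2CCC2)=[C:5]1C`. Seeing these structures, the forecaster reasoned that trading a carbon-carbon triple bond and a cumulated dipole for a ring with a carbon-carbon double bond and a nitrogen-nitrogen double bond should run strongly downhill. The forecaster concluded that the transition state should sit early.

I read the drawing next. As drawn, from left to right, this step is a 1,3-dipolar cycloaddition of a diazo compound to an alkyne. Partner A is `C[C:8](C)=[N+:6]=[N-:1]`, which bears N1, N6 and C8, and partner B is `C[C:5]#[C:2]C1CCC1`, which bears C2 and C5.

C8 carries two methyl groups. C5 carries a methyl group and C2 a cyclobutyl group. The cyclobutyl ring stays intact on both sides of the arrow. C8-C5 forms and N1-C2 forms. Two new bonds, then, and I hold that count. The new ring holds C8, N6, N1, C2 and C5, five atoms in all. C8 ends as a saturated ring carbon with both methyl groups still on it. C8-N6 drops to a single bond. C5-C2 is drawn triple on the left and double on the right. I commit to that bookkeeping and go back to the forecast.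

The forecaster thought of partner A as the electron-rich side. It reasoned that the two methyl groups on C8 raised its donor character. The forecaster judged partner B unactivated, with only alkyl groups on the triple bond. From those two points it inferred a figure for the barrier. The forecaster reasoned that the carbon end of the dipole was the nucleophilic terminus. It concluded that C8-C5 should be the shorter of the two forming bonds at the transition state, and that N1-C2 should lag. It guessed a length for each.

Now the saddle point, one bond at a time. I take each item in turn and keep them apart. At the saddle point I find C8-C5 at 2.31 Å at the transition state. The forecast of 2.30 Å for C8-C5 came out 0.01 Å too short, which counts as a hit. The other forming bond comes next: the optimised structure has N1-C2 at 2.30 Å. The forecast of 2.45 Å for N1-C2 came out 0.15 Å too long, which counts as a hit. For scale I turn to the ring, where the structure has C8-C5 at 1.51 Å at the product end of the path and N1-C2 at 1.44 Å.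

Lengths are one measure. Now I need another, and one convention comes with it: the charges are IAO charges and the bond orders are of Wiberg's kind, in the IAO basis, at B3LYP-D3(BJ)/def2-SVP. The saddle point carries C8-C5 with a bond order of 0.27 at the transition state and N1-C2 with a bond order of 0.25. Among the old bonds, I see C8-N6 with a bond order of 1.28, C5-C2 with a bond order of 2.49 and N6-N1 with a bond order of 2.26.

Now progress along the path. C8-C5 stands at 28% of its change in bond order, and N1-C2 stands at 23% of its change in bond order. On average the two forming bonds stand at 25% of their change in bond order. I also note a synchronicity of 0.90 at the transition state. Along the path the bonds change in one stage. Where does that place the saddle point? The blind forecast that the transition state would be early holds: the transition state is early.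

Energies remain, and I fix their convention: unless the sentence names something else, read every energy as enthalpy at ωB97X-D/def2-TZVP on geometries from B3LYP-D3(BJ)/def2-SVP in the gas phase and every barrier as measured from the separated molecules. The overall step comes out at a -55.1 kcal/mol reaction energy at ωB97X-D/def2-TZVP//B3LYP-D3(BJ)/def2-SVP in the gas phase, in enthalpy, between the separate, relaxed molecules of the two sides.

Next, what the climb is made of. The electronic distortion energy of partner B at B3LYP-D3(BJ)/def2-SVP in the gas phase, 11.2 kcal/mol, is smaller than that of partner A, 16.3 kcal/mol. The 16.3 kcal/mol of electronic energy to distort partner A, the 11.2 kcal/mol of electronic energy to distort partner B and the electronic interaction energy of -15.2 kcal/mol between them add up to the barrier of 12.3 kcal/mol in electronic energy above the separated molecules at B3LYP-D3(BJ)/def2-SVP in the gas phase.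

Does the medium matter? Going from the gas phase to a conductor-like polarizable continuum model of acetonitrile at B3LYP-D3(BJ)/def2-SVP, in electronic energy, raises the barrier, counted from the separated molecules, by 1.4 kcal/mol. A second check comes from another continuum: going from the gas phase to the SMD (solvation model based on density) continuum model of toluene at B3LYP-D3(BJ)/def2-SVP, in electronic energy, raises the barrier, counted from the separated molecules, by 1.3 kcal/mol.

Last comes the barrier across the methods. Keeping the structures of the saddle point and of the minima on both sides as B3LYP-D3(BJ)/def2-SVP gave them, the barrier in enthalpy above the separated molecules in the gas phase is 12.7 kcal/mol at B3LYP-D3(BJ)/def2-SVP, 14.5 kcal/mol at M06-2X/6-31G(d), 17.6 kcal/mol at M06-2X/def2-TZVP, 12.5 kcal/mol at PBE0-D3(BJ)/def2-SVP and 17.8 kcal/mol at ωB97X-D/def2-TZVP. The blind forecast of 19.0 kcal/mol for the barrier in enthalpy above the separated molecules at ωB97X-D/def2-TZVP//B3LYP-D3(BJ)/def2-SVP in the gas phase came out 1.2 kcal/mol too high, which counts as a hit.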